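The drawing to start from is `C/[CH:2]=[C:7](N)\[C:3](C)=[C:5](/N)O>>C[C@@H:2]1[C@:5](N)(O)[C:3](C)=[C:7]1N`. The forecaster thought first of a thermal four-electron electrocyclic ring closure. The open diene was expected to bring its two end carbons together. As drawn, C5-C2 forms; C7-C3 rises to a double bond, while C5-C3 and C7-C2 drop to single bonds. The product is a four-membered carbon ring holding C2, C5, C3 and C7. C5 carries an amino and a hydroxy group, C7 an amino group, and C2 and C3 a methyl group each.

The forecaster judged this direction to be the hard one. A four-membered ring should cost more than the open diene, and the closure should be endothermic. The forecaster reasoned that the transition state should therefore sit toward the product. The ring was expected to be nearly formed there, with the two end carbons pyramidalizing. The forming C5-C2 distance was expected to lie inside a van der Waals contact but beyond a normal single bond. The forecaster reasoned that the amino and hydroxy donors should shave the barrier of a parent diene closure. The geminal heteroatoms on C5 were also expected to stabilize the product carbon. The methyl group on C2 was expected to work the other way against the groups on C5. The forecaster concluded that the barrier should lie somewhat under that of a plain diene closure, with a late transition state.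

Turning to the calculation, the path has a single stage. For the energies that come next, unless something else is named, an energy here is an electronic energy at ωB97M-V/def2-TZVP on geometries from B3LYP-D3(BJ)/def2-SVP in the gas phase, and a barrier is counted from the minimum at the reactant end of the path. The first question is the height of the climb to the saddle point. The barrier in electronic energy above the minimum at the reactant end of the path in the gas phase, always with the saddle point and the minima on both sides as optimised at B3LYP-D3(BJ)/def2-SVP, comes to 39.8 kcal/mol at B3LYP-D3(BJ)/def2-SVP, 44.5 kcal/mol at M06-2X/def2-TZVP and 42.4 kcal/mol at ωB97M-V/def2-TZVP. The blind forecast of 40.0 kcal/mol for the barrier in electronic energy above the minimum at the reactant end of the path at ωB97M-V/def2-TZVP//B3LYP-D3(BJ)/def2-SVP in the gas phase came out 2.4 kcal/mol too low. For the overall step, the calculation has a reaction energy of 7.7 kcal/mol in electronic energy between the minima at the two ends of the path at ωB97M-V/def2-TZVP//B3LYP-D3(BJ)/def2-SVP in the gas phase.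

Next comes the forming bond. The optimised geometry of the saddle point has C5-C2 at 2.29 Å at the transition state. The forecast of 2.15 Å for C5-C2 came out 0.14 Å too short, which counts as a hit. The closed ring has C5-C2 at 1.60 Å at the product end of the path.

For what follows on bonds and atoms, by bond order is meant the Wiberg bond order in the IAO basis, by charge the IAO charge, at B3LYP-D3(BJ)/def2-SVP. The two ring-closing carbons start from C5 with a charge of 0.32 e at the reactant end of the path and C2 with a charge of -0.25 e. The same two atoms then show C5 with a charge of 0.35 e at the transition state and C2 with a charge of -0.29 e. The new bond has a bond order of 0.40 for C5-C2, and C5-C2 stands at 42% of its change in bond order. Around the rest of the ring, the saddle point has a bond order of 1.17 for C5-C3, a bond order of 1.44 for C7-C3 and a bond order of 1.25 for C7-C2. There remains the place of the saddle point along the path: the blind forecast that the transition state would be late does not hold: the transition state is central.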